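`COC(OC)/[CH:8]=[CH:6]/[CH2:2][S@:7](C)=[O:1]>>COC(OC)[C@@H:8]([CH:6]=[CH2:2])[O:1][S:7]C`

`C[S@:7](=[O:1])[CH2:2]/[CH:6]=[CH:8]/C1CC1>>C[S:7][O:1][C@@H:8](C1CC1)[CH:6]=[CH2:2]`

The two reactions shown share their class: either one, taken from left to right as drawn, is a [2,3]-sigmatropic rearrangement of an allylic sulfoxide or selenoxide (the Mislow-Evans type).

The single change between the two structures is the group on C8. In the dimethoxymethyl member that group is a carbon bearing two methoxy groups and one hydrogen, joined to C8 through that carbon; in the cyclopropyl member it is a three-membered carbon ring, joined to C8 through one ring carbon. On the left-hand side of each reaction stands an allylic sulfoxide: S7 carries a methyl group, the oxygen O1 and the methylene carbon C2, C2 is bonded to C6, and C6 is double-bonded to C8. On the right-hand side, C8 carries O1, O1 is bonded to S7, and C6 and C2 make up a vinyl group on C8. The right-hand side has the new bond C8-O1, and C2-S7 is gone. C6-C2 rises to a double bond, while C8-C6 and S7-O1 each drop to a single bond. The changed group stands directly on C8, an atom whose bonds change: on the left-hand side, C8 is the alkene carbon bonded to C6; on the right-hand side, C8 also carries O1 and the vinyl group.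

The same structures, those optimised at B3LYP-D3(BJ)/def2-SVP, are used at both levels; reaction energies are ranked with their signs, the more negative being the lower, and not ranked at 1.0 kcal/mol or less apart; what is compared throughout is the electronic reaction energy in the gas phase; both reaction energies are defined alike: the difference between the reactant and the product, each at its lowest located minimum, with the left-hand side subtracted. The dimethoxymethyl member has a reaction energy of -0.1 kcal/mol at M06-2X/def2-TZVP, the cyclopropyl member one of 1.0 kcal/mol; the difference comes to 1.1 kcal/mol, and the lower value belongs to the dimethoxymethyl member. At ωB97M-V/def2-TZVP, 1.5 kcal/mol is computed as the reaction energy of the dimethoxymethyl member, 2.1 kcal/mol as that of the cyclopropyl member: too close to call, the difference being 0.6 kcal/mol. The cyclopropyl member's reaction energy less the dimethoxymethyl member's equals the energy of an exchange on paper, in which the cyclopropyl member's reaction runs forwards and the dimethoxymethyl member's backwards. Putting ωB97M-V/def2-TZVP in place of M06-2X/def2-TZVP shifts the dimethoxymethyl member's reaction energy by +1.6 kcal/mol and the cyclopropyl member's by +1.1 kcal/mol: the difference goes from +1.1 kcal/mol to +0.6 kcal/mol, a change of 0.5 kcal/mol. From 130 reactions of this class 155 pairs were formed and counted: the median shift of a reaction energy is 1.7 kcal/mol in size, the median change of a difference 0.3 kcal/mol; eight in ten differences change by 0.5 kcal/mol or less; of 96 pairs with a lower member at M06-2X/def2-TZVP, that member is still the lower at ωB97M-V/def2-TZVP in 83, the other one in none, and the call is too close in 13; this pair is one of the pairs counted for the class. For a pair of the class that was not counted, take the difference at ωB97M-V/def2-TZVP to be its value at M06-2X/def2-TZVP: within 0.5 kcal/mol of that value eight times out of ten; in 83 of the 96 ranked pairs the lower member stays the same; a difference changes by 0.3 kcal/mol in the median, a reaction energy on its own shifts by 1.7 kcal/mol: at least twice as much; whether either level is right in itself, these counts do not say. This pair: a change of 0.5 kcal/mol in the difference, within the 0.5 kcal/mol that covers eight pairs in ten; and a ranking is possible at M06-2X/def2-TZVP (the dimethoxymethyl member lower) but not at ωB97M-V/def2-TZVP.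

How often such an estimate holds was counted on some computed cases of the class; for further cases it may hold less often.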